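In the structures of `FC(F)(F)c1ccc([C:7]2=[CH:9][C@H:1]3O[C@@H:6]2[CH:3]=[CH:5]3)cc1>>FC(F)(F)c1ccc([C:7]#[CH:9])cc1.o1[cH:1][cH:5][cH:3][cH:6]1`, the aryl group of the reactant, a benzene ring with a trifluoromethyl group para to the point of attachment, stands on C7, and C9, its partner in the drawn alkene, bears one hydrogen. The step drawn here, read from left to right, is a retro-Diels-Alder loss of an alkyne from a 7-oxanorbornadiene to a furan. The reactant is a bicycle with two bridgehead carbons, C1 and C6, each bearing one hydrogen and each bonded to the bridging oxygen. Three bridges link these bridgeheads: that oxygen; the two-carbon unit C7-C9, drawn as a double bond; and the two-carbon unit C5-C3, also drawn as a double bond, whose carbons each bear one hydrogen and no other group. C1 is bonded to C9 and C5, and C6 is bonded to C7 and C3. The carbon atoms of the framework form a six-membered ring, and the oxygen closes two five-membered rings across it, one through C9 and C7, the other through C5 and C3. Two bonds break, C1-C9 and C6-C7, and each of them joins a bridgehead to the aryl-bearing bridge. The two carbon-oxygen bonds of the oxygen bridge stay in place. C1-C5 rises to a double bond, C3-C6 rises to a double bond, and C5-C3 drops to a single bond. C7-C9 rises to a triple bond. The new species are the furan `c1ccoc1`, its five-membered ring now closed by the oxygen and four carbons that each bear one hydrogen, and the terminal alkyne `[CH:9]#[C:7]c1ccc(C(F)(F)F)cc1`, with the aryl group on C7 and one hydrogen on C9. The geometries come from B3LYP-D3(BJ)/def2-SVP; the barriers, electronic energies in the gas phase, count from the reactant at its lowest located minimum. This step's barrier reads 37.4 kcal/mol at M06-2X/def2-TZVP and 41.5 kcal/mol at ωB97M-V/def2-TZVP, a move by +4.1 kcal/mol. Among the 193 steps of its class computed alike the median move is +3.8 kcal/mol; between +3.3 kcal/mol and +4.4 kcal/mol lie eight of ten: this step lies inside that span. Add the class's median to a barrier at M06-2X/def2-TZVP: in eight of ten or more of these steps the sum lay within 0.6 kcal/mol of the barrier at ωB97M-V/def2-TZVP; on a next step of the class allow for as much. This step's own sum, 41.2 kcal/mol, misses its barrier at ωB97M-V/def2-TZVP by 0.3 kcal/mol: within the allowance; without the median added the miss is 4.1 kcal/mol; this step is one of the 193 steps counted.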